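I start at the reactant end of the path, with the structures. The reaction as drawn is `COc1ccc(/[C:8](=[CH:9]/[CH-:7][N+:5]#[C:3]C)[CH3:2])cc1>>COc1ccc([C:8](/[CH:9]=[CH:7]\[N:5]=[CH:3]\C)=[CH2:2])cc1`.

The step drawn here, read from left to right, is a [1,6] shift of hydrogen from a methyl group, cis to the dipole on the far carbon of the vinyl group, to the nitrile carbon of a C-vinyl nitrile ylide, giving a 2-azatriene.

Let me read the left side. C8 carries the para-methoxyphenyl ring, the methyl carbon C2 and a double bond to C9. C2 holds three hydrogens, and H2 is one of them. C9 is bonded to C7. C7 bears the formal negative charge and is bonded to N5. N5 bears the formal positive charge and has a triple bond to C3. C3 carries a second methyl group.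

Now the right side. C2 is a methylene end with a double bond to C8. C8 has a single bond to C9. C9 has a double bond to C7. C7 has a single bond to N5, and N5 has a double bond to C3. C3 carries the former H2 and the methyl group. Neither formal charge remains.

I count the chain: C2, C8, C9, C7, N5, C3. That makes six atoms. H2 sits on C2 on the left and on C3 on the right.

I write down what must change. One bond forms, H2-C3. One bond breaks, H2-C2. C2-C8 rises to a double bond. C8-C9 drops to a single bond. C9-C7 rises to a double bond. The ring and its methoxy group stay as drawn.

I fix two conventions now. Unless the sentence names something else, read every energy as electronic energy at B3LYP-D3(BJ)/def2-SVP in the gas phase and every barrier as measured from the minimum at the reactant end of the path. The bond orders are of Wiberg's kind, in the IAO basis.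

The path runs in one stage.

I watch H2, with C2 on one side and C3 on the other. Once 2% of the stretch of the path in which the bonds change lies behind, the electronic energy at B3LYP-D3(BJ)/def2-SVP in the gas phase has come to 3.9 kcal/mol above the minimum at the reactant end of the path; H2-C3 measures 2.16 Å (bond order 0.05), H2-C2 measures 1.11 Å (0.90).

Then I turn to H2-C3 and H2-C2 again. Once 50% of that stretch lies behind, the energy has come to 7.8 kcal/mol; H2-C3 measures 1.71 Å (bond order 0.16), H2-C2 measures 1.15 Å (0.78).

At 50% of that stretch the path is not yet at its end: the energy there lies 25.2 kcal/mol above the minimum at the product end of the path. Over the whole step the calculation finds a reaction energy that comes to -17.4 kcal/mol in electronic energy between the minima at the two ends of the path at B3LYP-D3(BJ)/def2-SVP in the gas phase.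

Where does the transition state lie? The transition state comes at 65% of the stretch of the path in which the bonds change.

Is that early or late? Early or late is judged here by the bond orders: on average the two forming and breaking bonds have come 42% of their way at the transition state (early under 40%, late over 60%), which makes it central; the place on the way, in per cent of the stretch, is a second measure.

How high is the barrier? The step carries a barrier that comes to 9.9 kcal/mol in electronic energy above the minimum at the reactant end of the path at B3LYP-D3(BJ)/def2-SVP in the gas phase. Right beside it stands a barrier that comes to 11.8 kcal/mol in electronic energy above the minimum at the reactant end of the path at ωB97M-V/def2-TZVP//B3LYP-D3(BJ)/def2-SVP in the gas phase. On the same geometries the more reliable ωB97M-V/def2-TZVP gives this step a reaction energy of -24.7 kcal/mol.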